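Notes to self, two reactions: `C[C:1](=O)[O:4]/[C:5](C)=[N:6]/c1ccc(Cl)cc1>>C[C:1](=O)[N:6](c1ccc(Cl)cc1)[C:5](C)=[O:4]` and `COC/[N:6]=[C:5](\C)[O:4][C:1](C)=O>>COC[N:6]([C:5](C)=[O:4])[C:1](C)=O`.

Taken from left to right as drawn, the one reaction is a Mumm rearrangement and so is the other.

Same in the 4-chlorophenyl member and the methoxymethyl member: the whole reacting core. Left-hand side, one molecule with an open-chain core: an acetyl group, with C1 as its carbonyl carbon, is bonded to O4; O4 is bonded to C5; C5 carries a methyl group and a double bond to N6; N6 carries the varied group. Right-hand side, again one molecule: N6 now has three single bonds to carbon, to C1, to C5 and to the varied group, and O4 is bonded to C5 alone. The bond the right-hand side has and the left-hand side lacks is N6-C1. O4-C1 is lost. C5-O4 rises to a double bond, and C5-N6 drops to a single bond.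

The one group that differs is the substituent on N6. In the 4-chlorophenyl member, a benzene ring is joined to N6 through a ring carbon, with chlorine on the ring carbon para to that one. In the methoxymethyl member, N6 carries a methylene carbon, then an ether oxygen, then a methyl group. On both sides of each reaction, the attached carbon sits right on N6, an atom whose bonds change; the chlorine, and the ether oxygen with its methyl group, lie further off.

Neither the kind of energy nor the medium changes: each number is an electronic reaction energy in the gas phase; right-hand side less left-hand side, taken between the reactant and the product, each at its lowest located minimum: that is either member's reaction energy; the structures of reactants and products were optimised once, at B3LYP-D3(BJ)/def2-SVP, and both levels use them; two reaction energies within 1.0 kcal/mol of each other are too close to call; otherwise the more negative one is named as the lower.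

At M06-2X/def2-TZVP, -10.7 kcal/mol is computed as the reaction energy of the 4-chlorophenyl member, -17.4 kcal/mol as that of the methoxymethyl member; the difference comes to 6.7 kcal/mol, and the lower value belongs to the methoxymethyl member.

At ωB97M-V/def2-TZVP the 4-chlorophenyl member shows a reaction energy of -11.7 kcal/mol, the methoxymethyl member one of -17.6 kcal/mol: the methoxymethyl member is lower in reaction energy by 5.9 kcal/mol.

Run the methoxymethyl member's reaction forwards and the 4-chlorophenyl member's backwards, on paper: the energy of that exchange is the methoxymethyl member's reaction energy less the 4-chlorophenyl member's.

From M06-2X/def2-TZVP to ωB97M-V/def2-TZVP, -1.0 kcal/mol is the shift of the 4-chlorophenyl member's reaction energy and -0.2 kcal/mol that of the methoxymethyl member's; the difference reads -6.7 kcal/mol at M06-2X/def2-TZVP and -5.9 kcal/mol at ωB97M-V/def2-TZVP and so changes by 0.8 kcal/mol.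

Within the class (136 counted pairs from 109 reactions), the median sizes are 0.3 kcal/mol for the shift of a reaction energy and 0.2 kcal/mol for the change of a difference; in eight pairs out of ten the change stays at 1.0 kcal/mol or less; for the 103 pairs that can be ranked at M06-2X/def2-TZVP, the ranking at ωB97M-V/def2-TZVP is the same in 102, reversed in none and too close to call in 1; this pair was itself counted.

Looking ahead to the next pair of this class, the difference at M06-2X/def2-TZVP serves as the estimate at ωB97M-V/def2-TZVP, to within 1.0 kcal/mol eight times out of ten; in 102 of the 103 ranked pairs the lower member stays the same; single reaction energies are shifted more, but less than twice as much: 0.3 kcal/mol against 0.2 kcal/mol in the median; the counts compare one setting with the other and give no verdict on either level.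

This pair: a change of 0.8 kcal/mol in the difference, within the 1.0 kcal/mol that covers eight pairs in ten; the methoxymethyl member stays the lower member, at M06-2X/def2-TZVP and at ωB97M-V/def2-TZVP.

How often such an estimate holds was counted on some computed cases of the class; for further cases it may hold less often.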